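Study note, read off the drawing: `c1(nc(cc(c1)[C:5](c1c2c(cc(OC)cc2)n(C)c1)=[CH2:6])OC)OC.C[CH:4]C>>COc1cc([C:5]([CH2:6][CH:4](C)C)c2cn(C)c3cc(OC)ccc23)cc(n1)OC`. C5 carries two rings: a pyridine with two methoxy groups, and an indole with one methoxy group and a methyl group on its nitrogen. C5 is joined by a double bond to C6. C6 is a methylene end, with two hydrogens and no other group. C4 is the central carbon of the isopropyl radical and bears two methyl groups. One bond forms, C6-C4, and C6-C5 turns into a single bond. In the product C5 carries the unpaired electron.

The drawing shows an attack of a carbon radical on the unsubstituted end of a vinyl arene.

The forecaster reasoned that attack at C6 should be favoured because that carbon would be open and the radical on C5 would be tertiary and doubly benzylic. It expected a clearly exothermic step and an early transition state with a long forming bond. The forecaster thought the two methyl groups on C4 would add a small cost. It also reasoned that dispersion contact between the radical and the large substrate would be lost in part at the saddle point, and that this would raise the apparent barrier. Soft modes should stiffen too, which would make the entropy change small but unfavourable.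

Now the saddle point. The optimised structure shows C6-C4 at 2.37 Å at the saddle, against C6-C4 at 1.55 Å at the product end of the path. The blind guess of 2.33 Å for C6-C4 at the transition state is 0.04 Å shorter than the calculated value. The old double bond comes next. The computation finds C6-C5 at 1.33 Å at the path's reactant end, C6-C5 at 1.36 Å at the transition state and C6-C5 at 1.50 Å at the product end of the path.

How high is the climb to this saddle point? The neural network potential OrbMol v2 gave both geometries and energies. Values are gas-phase free energy (low modes after Grimme, 1 atm and 298 K), counted from the complex of both partners. This step comes out with a barrier of 7.6 kcal/mol. On that height, the blind forecast of 7.5 kcal/mol for the barrier lies 0.1 kcal/mol under the calculated value. The step as a whole carries a -24.8 kcal/mol reaction energy, from start to end of the path. Only one starting arrangement and conformer of the partners was followed. The potential stands in for ωB97M-V/def2-TZVPD.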